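Which groups sit on the reacting atoms of `CCC(=O)[C:1]([CH2:9][O:3][CH:4]=[CH2:7])=[CH2:2]>>CCC(=O)[C:1](=[CH2:9])[CH2:2][CH2:7][CH:4]=[O:3]`? C1 carries an ethyl ketone group and stands between two methylene ends, C2 and C9. C9 is bonded to O3, and O3 to C4, which carries one hydrogen and is double-bonded to the methylene end C7.

The step drawn here, read from left to right, is a Claisen-type [3,3]-sigmatropic rearrangement of an allyl vinyl or allyl aryl ether, sulfide or amine.

Which bonds change? C7-C2 forms and O3-C9 breaks. C4-O3 rises to a double bond, and so does C9-C1. C7-C4 drops to a single bond, and so does C1-C2. In the calculation the reacting atoms form a ring of six atoms at the saddle point, in a chair.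

What should the ketone do to the climb and to the balance of the step? The forecaster reasoned that the ketone on C1 would lower the electron density at that carbon and make C2 a slightly better partner for C7. The forecaster thought that the ketone would also weaken O3-C9. The forecaster concluded that the barrier should lie below that of an unsubstituted allyl vinyl ether. The forecaster argued that the ketone would stay conjugated on both sides of the step and add little to the reaction energy. The forecaster reasoned that the step would trade a carbon-carbon pi bond and a carbon-oxygen single bond for a carbon-oxygen pi bond and a carbon-carbon single bond. It expected the strong new carbonyl to carry the step downhill, with no extra gain from the unconjugated aldehyde.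

How high is the barrier? What follows is electronic energy at ωB97M-V/def2-TZVP on geometries from B3LYP-D3(BJ)/def2-SVP in the gas phase wherever nothing else is named, with each barrier counted from the reactant at its lowest located minimum. The calculation puts the saddle point at a barrier of 31.0 kcal/mol in electronic energy above the reactant at its lowest located minimum at ωB97M-V/def2-TZVP//B3LYP-D3(BJ)/def2-SVP in the gas phase. The blind forecast of 28.0 kcal/mol for the barrier in electronic energy above the reactant at its lowest located minimum at ωB97M-V/def2-TZVP//B3LYP-D3(BJ)/def2-SVP in the gas phase lies 3.0 kcal/mol under the calculated value.

What happens to that figure from one kind of energy to the next? Adding zero-point energy brings a barrier of 30.2 kcal/mol in electronic energy with zero-point energy above the reactant at its lowest located minimum at ωB97M-V/def2-TZVP//B3LYP-D3(BJ)/def2-SVP in the gas phase. Enthalpy comes next, with a barrier of 29.6 kcal/mol in enthalpy above the reactant at its lowest located minimum at ωB97M-V/def2-TZVP//B3LYP-D3(BJ)/def2-SVP in the gas phase. Free energy then stands at a barrier of 31.5 kcal/mol in free energy (harmonic, 1 atm) above the reactant at its lowest located minimum at ωB97M-V/def2-TZVP//B3LYP-D3(BJ)/def2-SVP in the gas phase.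

The treatment of low modes after Grimme gives each vibration an entropy between that of a harmonic oscillator and that of a free rotor, closer to the rotor the softer the vibration, while zero-point energy and enthalpy stay harmonic. With this treatment the step has a barrier of 31.1 kcal/mol in free energy (low modes after Grimme, 1 atm) above the reactant at its lowest located minimum at ωB97M-V/def2-TZVP//B3LYP-D3(BJ)/def2-SVP in the gas phase. At the other standard state, the harmonic treatment gives a barrier of 31.5 kcal/mol in free energy (harmonic, 1 M) above the reactant at its lowest located minimum at ωB97M-V/def2-TZVP//B3LYP-D3(BJ)/def2-SVP in the gas phase. The treatment after Grimme there gives a barrier of 31.1 kcal/mol in free energy (low modes after Grimme, 1 M) above the reactant at its lowest located minimum at ωB97M-V/def2-TZVP//B3LYP-D3(BJ)/def2-SVP in the gas phase.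

Where else can the count start? The path has its own end point on the reactant side, and from it the climb comes to a barrier of 26.2 kcal/mol in electronic energy above the minimum at the reactant end of the path at ωB97M-V/def2-TZVP//B3LYP-D3(BJ)/def2-SVP in the gas phase.

Where does the step lead? The calculation finds a -17.5 kcal/mol reaction energy in electronic energy between the separate, relaxed molecules of the two sides at ωB97M-V/def2-TZVP//B3LYP-D3(BJ)/def2-SVP in the gas phase. The blind forecast of -18.0 kcal/mol for the reaction energy in electronic energy between the separate, relaxed molecules of the two sides at ωB97M-V/def2-TZVP//B3LYP-D3(BJ)/def2-SVP in the gas phase lies 0.5 kcal/mol under the calculated value and counts as a hit. The path itself has a -20.1 kcal/mol reaction energy in electronic energy between the minima at the two ends of the path at ωB97M-V/def2-TZVP//B3LYP-D3(BJ)/def2-SVP in the gas phase. The same path also shows a -20.2 kcal/mol reaction energy in electronic energy between the minima at the two ends of the path at B3LYP-D3(BJ)/def2-SVP in the gas phase.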